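I start with the ring of five reacting atoms at the saddle point, in `CCOC(=O)[C:9]#[N+:6][O-:8].FC(F)(F)[C:7]#[N:5]>>CCOC(=O)[c:9]1[n:6][o:8][c:7](C(F)(F)F)[n:5]1`: C9, N6 and O8 come from one molecule, C7 and N5 from the other. As drawn, from left to right, this step is a 1,3-dipolar cycloaddition of a nitrile oxide to a cyano group.

I read the bonds off the drawing. C9 carries the ester group. C7 carries the trifluoromethyl group. C9-N5 forms. O8-C7 forms. That makes two new bonds, and the product has a five-membered ring of C9, N6, O8, C7 and N5. In the reactants C9-N6 and N5-C7 are drawn as triple bonds. In the product both stand in the ring.

Now I fix the structures. The saddle point and the minima on both sides were optimised at B3LYP-D3(BJ)/def2-SVP. Every other level here is a single point on those structures. What is open? How high is the barrier at the level of the optimisation? What does each other level give? Which way does each shift go, and by how much?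

Unless the sentence names something else, read every energy as electronic energy at B3LYP-D3(BJ)/def2-SVP in the gas phase and every barrier as measured from the complex of the two partners. The optimisation level itself gives a barrier of 14.5 kcal/mol at B3LYP-D3(BJ)/def2-SVP in the gas phase, in electronic energy, above the complex of the two partners. I keep the structures and take the next level, where the calculation has a barrier of 19.4 kcal/mol at M06-2X/def2-TZVP//B3LYP-D3(BJ)/def2-SVP in the gas phase, in electronic energy, above the complex of the two partners. One more single point on the same structures yields a barrier of 18.2 kcal/mol at ωB97X-D/def2-TZVP//B3LYP-D3(BJ)/def2-SVP in the gas phase, in electronic energy, above the complex of the two partners.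

Now the far end of the path, with the ring closed. I take the levels in the same order. The optimisation level has a reaction energy of -51.0 kcal/mol at B3LYP-D3(BJ)/def2-SVP in the gas phase, in electronic energy, between the minima at the two ends of the path. The next single point has a reaction energy of -55.1 kcal/mol at M06-2X/def2-TZVP//B3LYP-D3(BJ)/def2-SVP in the gas phase, in electronic energy, between the minima at the two ends of the path. The last one has a reaction energy of -55.6 kcal/mol at ωB97X-D/def2-TZVP//B3LYP-D3(BJ)/def2-SVP in the gas phase, in electronic energy, between the minima at the two ends of the path.

Back to the saddle point, and to the shifts, one level at a time. Going from B3LYP-D3(BJ)/def2-SVP to M06-2X/def2-TZVP//B3LYP-D3(BJ)/def2-SVP, in electronic energy in the gas phase, raises the barrier, counted from the complex of the two partners, by 4.9 kcal/mol. Then the remaining level. Going from B3LYP-D3(BJ)/def2-SVP to ωB97X-D/def2-TZVP//B3LYP-D3(BJ)/def2-SVP, in electronic energy in the gas phase, raises the barrier, counted from the complex of the two partners, by 3.7 kcal/mol.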